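We begin with the bonds made and broken in `CCC[CH-:3][S+:7](CC)[CH2:9][CH3:6]>>CCC[CH2:3][S:7]CC.[CH2:9]=[CH2:6]`: H6-C3 forms, H6-C6 breaks and C9-S7 breaks. On the left we have a formally negative carbon, C3, bonded directly to a formally positive sulfur, S7. That sulfur also carries two ethyl groups, and the one built from C9 and C6 is the one that reacts. H6 moves from C6 across to C3, the sulfur departs from C9, and C6-C9 rises to a double bond. The step drawn here, read from left to right, is an alpha',beta elimination of a free sulfonium ylide over five centres, the ylide carbon taking the beta hydrogen, giving an alkene and a sulfide.

Now the questions for the board. How high is the saddle point? Counted from where? How far does the number move when we keep the structures and swap the method, and how far when we add a surrounding medium?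

Before we write any energy, we fix the convention: what follows is electronic energy at ωB97M-V/def2-TZVP on geometries from B3LYP-D3(BJ)/def2-SVP in the gas phase, with each barrier counted from the reactant at its lowest located minimum, wherever nothing else is named. On this count the step faces a barrier that comes to 20.2 kcal/mol above the reactant at its lowest located minimum, in electronic energy at ωB97M-V/def2-TZVP//B3LYP-D3(BJ)/def2-SVP in the gas phase.

Now the zero. The minimum at the reactant end of the path is a starting point of its own, and from it we get a barrier that comes to 18.0 kcal/mol above the minimum at the reactant end of the path, in electronic energy at ωB97M-V/def2-TZVP//B3LYP-D3(BJ)/def2-SVP in the gas phase.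

Next we hold the geometries still and swap the method. Keeping the structures of the saddle point and of the minima on both sides as B3LYP-D3(BJ)/def2-SVP gave them, the barrier in electronic energy above the reactant at its lowest located minimum in the gas phase is 11.2 kcal/mol at B3LYP-D3(BJ)/def2-SVP, 16.6 kcal/mol at PBE0-D3(BJ)/def2-TZVP, 15.8 kcal/mol at ωB97X-D/def2-SVP and 20.2 kcal/mol at ωB97M-V/def2-TZVP. Let us take the geometry's own method as the reference and go through the shifts one at a time. With B3LYP-D3(BJ)/def2-SVP as the reference, PBE0-D3(BJ)/def2-TZVP//B3LYP-D3(BJ)/def2-SVP gives a barrier, counted from the reactant at its lowest located minimum, that is 5.4 kcal/mol higher, in electronic energy in the gas phase. With B3LYP-D3(BJ)/def2-SVP as the reference, ωB97X-D/def2-SVP//B3LYP-D3(BJ)/def2-SVP gives a barrier, counted from the reactant at its lowest located minimum, that is 4.6 kcal/mol higher, in electronic energy in the gas phase.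

That leaves the last question on the board. Going from the gas phase to a conductor-like polarizable continuum model of acetonitrile at B3LYP-D3(BJ)/def2-SVP, in electronic energy, moves the barrier, counted from the reactant at its lowest located minimum, by 0.7 kcal/mol: the two values count as about the same. Going from the gas phase to the SMD (solvation model based on density) continuum model of acetonitrile at B3LYP-D3(BJ)/def2-SVP, in electronic energy, moves the barrier, counted from the reactant at its lowest located minimum, by 0.9 kcal/mol: the two values count as about the same. Two further shifts complete the answer. Going from the gas phase to a conductor-like polarizable continuum model of toluene at B3LYP-D3(BJ)/def2-SVP, in electronic energy, moves the barrier, counted from the reactant at its lowest located minimum, by 0.3 kcal/mol: the two values count as about the same. Going from the gas phase to the SMD (solvation model based on density) continuum model of toluene at B3LYP-D3(BJ)/def2-SVP, in electronic energy, moves the barrier, counted from the reactant at its lowest located minimum, by 0.1 kcal/mol: the two values count as about the same.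

Where does the step lead? The path ends at a reaction energy of -30.1 kcal/mol between the minima at the two ends of the path, in electronic energy at ωB97M-V/def2-TZVP//B3LYP-D3(BJ)/def2-SVP in the gas phase. The step shows a reaction energy of -32.8 kcal/mol between the minima at the two ends of the path, in electronic energy at B3LYP-D3(BJ)/def2-SVP in the gas phase.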